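How high is the barrier of this step, and what reaction energy comes with it, at each of four levels of theory applied to the same optimised structures?

As drawn in `CC/[C:6](C)=[S+:7]/[O-:3].FC(F)(F)[C:4]#[C:5]C(F)(F)F>>CC[C@@:6]1(C)[S:7][O:3][C:5](C(F)(F)F)=[C:4]1C(F)(F)F`, C6 carries a methyl group and an ethyl group and is double-bonded to S7, which bears the formal positive charge and is joined to O3 with the formal negative charge, while C4 and C5 of the alkyne each carry a trifluoromethyl group. Two new bonds must form, C6-C4 and O3-C5. C6-S7 drops to a single bond, and C4-C5, triple on the left, is a double bond on the right. The product holds a five-membered ring of C6, S7, O3, C5 and C4, with the two trifluoromethyl groups on the carbon-carbon double bond and the methyl and ethyl groups on C6. The step drawn here, read from left to right, is a 1,3-dipolar cycloaddition of a sulfine (a thiocarbonyl oxide) to an alkyne.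

The saddle point, where the reacting atoms form a ring of five atoms, and the minima on both sides were optimised at B3LYP-D3(BJ)/def2-SVP; each further level is a single point on those structures. How high does the saddle point stand above the separated molecules at each level, and what energy lies between the two sides?

What follows is electronic energy at B3LYP-D3(BJ)/def2-SVP in the gas phase wherever nothing else is named, with each barrier counted from the separated molecules. The calculation finds a 3.9 kcal/mol barrier in electronic energy above the separated molecules at B3LYP-D3(BJ)/def2-SVP in the gas phase. The step from left to right carries a -67.6 kcal/mol reaction energy in electronic energy between the separate, relaxed molecules of the two sides at B3LYP-D3(BJ)/def2-SVP in the gas phase.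

The first single point keeps the basis set of the geometry's own level: ωB97X-D/def2-SVP. It gives an 8.6 kcal/mol barrier in electronic energy above the separated molecules at ωB97X-D/def2-SVP//B3LYP-D3(BJ)/def2-SVP in the gas phase. For the step as a whole it gives a -72.3 kcal/mol reaction energy in electronic energy between the separate, relaxed molecules of the two sides at ωB97X-D/def2-SVP//B3LYP-D3(BJ)/def2-SVP in the gas phase. Set against B3LYP-D3(BJ)/def2-SVP, ωB97X-D/def2-SVP//B3LYP-D3(BJ)/def2-SVP raises the barrier, counted from the separated molecules, by 4.6 kcal/mol, both in electronic energy in the gas phase.

The second single point changes the basis set: PBE0-D3(BJ)/def2-TZVP. Here the step has a 13.7 kcal/mol barrier in electronic energy above the separated molecules at PBE0-D3(BJ)/def2-TZVP//B3LYP-D3(BJ)/def2-SVP in the gas phase. Its two sides are separated by a -54.3 kcal/mol reaction energy in electronic energy between the separate, relaxed molecules of the two sides at PBE0-D3(BJ)/def2-TZVP//B3LYP-D3(BJ)/def2-SVP in the gas phase. Set against B3LYP-D3(BJ)/def2-SVP, PBE0-D3(BJ)/def2-TZVP//B3LYP-D3(BJ)/def2-SVP raises the barrier, counted from the separated molecules, by 9.7 kcal/mol, both in electronic energy in the gas phase.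

The third single point is M06-2X/6-311+G(d,p). The step now has a 7.8 kcal/mol barrier in electronic energy above the separated molecules at M06-2X/6-311+G(d,p)//B3LYP-D3(BJ)/def2-SVP in the gas phase. Its two sides are separated by a -67.2 kcal/mol reaction energy in electronic energy between the separate, relaxed molecules of the two sides at M06-2X/6-311+G(d,p)//B3LYP-D3(BJ)/def2-SVP in the gas phase. Set against B3LYP-D3(BJ)/def2-SVP, M06-2X/6-311+G(d,p)//B3LYP-D3(BJ)/def2-SVP raises the barrier, counted from the separated molecules, by 3.8 kcal/mol, both in electronic energy in the gas phase. Outside that comparison, ωB97M-V/def2-TZVP, which benchmarks usually find more accurate, gives this step a barrier of 14.4 kcal/mol and a reaction energy of -55.9 kcal/mol on the same geometries.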